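The bonds to be made and broken are read off the labels of the reaction `COC[C:5](=[CH2:7])[CH2:3][N+:8](C)(C)[O-:4]>>COC[C:5]([CH2:7][O:4][N:8](C)C)=[CH2:3]`. The step drawn here, read from left to right, is a [2,3]-Meisenheimer rearrangement of an allylic amine oxide. On the left stands `[CH2:7]=[C:5](COC)[CH2:3][N+:8](C)(C)[O-:4]`, a neutral molecule with two formal charges, a positive one on the nitrogen N8 and a negative one on the oxygen O4. On the right stands `[CH2:3]=[C:5](COC)[CH2:7][O:4][N:8](C)C`, an isomer of the reactant with no formal charge on any atom: it is an allyl ether of a dimethylated hydroxylamine. The new bond is C7-O4, between the negatively charged oxygen of the left side and the methylene end of the carbon-carbon double bond. The bond that is lost is C3-N8, between the positively charged nitrogen, which also carries two methyl groups, and the saturated methylene group of the allyl unit. These two bonds lie at opposite ends of the three-carbon unit C3, C5, C7. Within that unit, C5-C3 rises to a double bond and C7-C5 drops to a single bond. C3 is a saturated methylene group on the left and the terminal methylene group on the right; C7 has the reverse roles. The central carbon C5 carries a methoxymethyl group.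

Throughout this class one molecule becomes another; the geometries, the harmonic frequencies and the energies all come from one level, B3LYP-D3(BJ)/def2-SVP in the gas phase; each reaction energy is the difference between the reactant and the product, each at its lowest located minimum: what the product side has, less what the reactant side has. A correction of -0.4 kcal/mol leads from this step's reaction energy of -14.9 kcal/mol in electronic energy to -15.3 kcal/mol with zero-point energy. The correction is a change in zero-point energy, the energy that every vibration keeps even at absolute zero: no molecule is gained or lost here, so the correction reflects stiffer or softer vibrations, not more or fewer of them. Across all classes, over 14,077 computed steps in which one molecule becomes another (none larger than 26 non-hydrogen atoms), around a median of 0.0 kcal/mol, four in five of the corrections lie from -0.9 kcal/mol to +1.8 kcal/mol; for any such step of a class not counted here the electronic reaction energy stands as the estimate; margin 1.8 kcal/mol. Among 33 counted steps of this class the median correction is -0.7 kcal/mol; -1.0 kcal/mol to -0.1 kcal/mol holds four in five; the step told here stands inside that range. The class's rule gives a further step's reaction energy with zero-point energy as its electronic reaction energy less 0.7 kcal/mol, give or take 0.6 kcal/mol, as far as that range reaches from the median; a margin here is on the correction alone, not on the reaction energy's own accuracy. Here the rule by the count of molecules leaves -14.9 kcal/mol as it stands, and the calculation gives -15.3 kcal/mol: a gap of 0.4 kcal/mol, inside that rule's margin of 1.8 kcal/mol. With the class's median instead, -14.9 kcal/mol less 0.7 kcal/mol makes -15.6 kcal/mol, 0.3 kcal/mol away from the computed -15.3 kcal/mol, inside the class's margin of 0.6 kcal/mol; the nearer estimate is the class's.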